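Which atoms of these two molecules join, and what sits on each of them?

Let us take the drawing as it stands, starting with the groups on the atoms that react: `O=C1CC[N+:7](=[CH2:1])[N-:5]1.C[C:3]#[C:9]C(F)(F)F>>C[C:3]1=[C:9](C(F)(F)F)[N:5]2C(=O)CC[N:7]2[CH2:1]1`. The step drawn here, read from left to right, is a 1,3-dipolar cycloaddition of an azomethine imine to an alkyne.

In the azomethine imine, C1 is a methylene end, doubly bonded to N7, and N7 carries the positive formal charge. N5 carries the negative formal charge and has N7 on one side and a carbonyl carbon on the other. Both nitrogens belong to a five-membered ring, completed by that carbonyl carbon and two methylene groups. In the alkyne, C3 bears a methyl group and C9 bears a trifluoromethyl group, and a triple bond joins the two. Two bonds form, C1-C3 and N5-C9. C1-N7 drops to a single bond, and C3-C9 is a double bond in the product. Neither nitrogen carries a formal charge in the product. The product has two five-membered rings that share the bond between the two nitrogens.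

The barriers told here are electronic energies, all at B3LYP-D3(BJ)/def2-SVP; each barrier stands above the separated molecules; the structures are the gas-phase ones throughout, and a solvent model is laid on them in single-point calculations. This step's barrier is 9.4 kcal/mol in a conductor-like polarizable continuum model of acetonitrile and 8.7 kcal/mol in the SMD (solvation model based on density) continuum model of acetonitrile: a change of -0.7 kcal/mol. With 207 steps of this class counted, the median of the shifts is -0.7 kcal/mol, and -1.3 kcal/mol to -0.3 kcal/mol is the span of eight in ten; this step is one of the counted; it lies within that span. As for a further step of this class, take 0.7 kcal/mol off the value in the conductor-like model of acetonitrile, and the result estimates that step's barrier in the SMD model of acetonitrile; the margin on that is 0.6 kcal/mol (so far does the span reach from its median); such a margin leaves each model's own error aside; more than half of the median shift is margin here (0.6 kcal/mol of 0.7 kcal/mol): the direction carries to a further step, the size much less so. For the step at hand, 9.4 kcal/mol less 0.7 kcal/mol gives 8.7 kcal/mol, the very value computed in the SMD model of acetonitrile, to the tenth; with nothing taken off the gap would be 0.7 kcal/mol.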